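`[H]/N=C(\C)C(=O)/[NH+:3]=[C-:9]/[H].C=[CH2:8]`

Look at the ring in which the bonds change: at the saddle point the reacting atoms C9, C8 and H8 form a ring of three atoms. Where do these atoms come from? C9 is the carbon with the formal negative charge in `[H]/N=C(\C)C(=O)/[NH+:3]=[C-:9]/[H]`, next to N3, which carries the formal positive charge. C8 and H8 belong to the second molecule, `C=[CH2:8]`, where they are bonded to each other. Now read the product, `[H]/N=C(\C)C(=O)[NH:3][CH2:9][CH:8]=C`. The former H8 sits on C9, and C8 is bonded to C9 as well. So you can list the changes yourself. C9-H8 forms. C9-C8 forms. C8-H8 breaks. C9-N3, drawn double at the start, drops to a single bond. In effect, C9 places itself between a carbon and its hydrogen, and the double bond of the second molecule is still there in the product.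

What do you need to know next? How high is the barrier of this step, and how does its value change when you keep the structures and change the level? You need a convention for that: unless something else is named, an energy here is an electronic energy at B3LYP-D3(BJ)/def2-SVP in the gas phase, and a barrier is counted from the separated molecules. The saddle point and the minima were optimised at B3LYP-D3(BJ)/def2-SVP, and every other level is a single point on those structures. Take the three levels side by side: with the saddle point and the minima on both sides kept as optimised at B3LYP-D3(BJ)/def2-SVP, the barrier in electronic energy above the separated molecules in the gas phase comes to 7.8 kcal/mol at B3LYP-D3(BJ)/def2-SVP, 12.2 kcal/mol at B3LYP/def2-SVP and 14.3 kcal/mol at M06-2X/def2-TZVP.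

What does the dispersion term do here? You can see this when the two levels with the same name are compared: at B3LYP-D3(BJ)/def2-SVP, in electronic energy, the D3(BJ) dispersion term lowers the barrier, counted from the separated molecules, by 4.5 kcal/mol. And what does the third level do? In the calculation, set against B3LYP-D3(BJ)/def2-SVP, M06-2X/def2-TZVP//B3LYP-D3(BJ)/def2-SVP raises the barrier, counted from the separated molecules, by 6.5 kcal/mol, both in electronic energy in the gas phase.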